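In the reactant `C[CH2:9][C@@:6](C)(N)[CH2:8][O:7]O` the two carbons at the heart of the change are neighbours. C6 is quaternary: it bears an amino group, a methyl group, the ethyl group through C9, and the methylene carbon C8. C8 in turn carries O7, the inner oxygen of a hydroperoxy group. In the product `C[CH2:9][CH2:8][C@@:6](C)(N)[O:7]O` the ethyl group and the hydroperoxy group have changed places. C6-C9 breaks and C8-O7 breaks, while C8-C9 forms and C6-O7 forms. The amino group and the oxygen-oxygen bond are drawn alike on both sides. The reacting atoms C6, C8, C9 and O7 form a ring of four atoms at the transition state.

What would one expect from these structures alone? The forecaster reasoned that an exchange of two sigma bonds around four centres in a neutral closed-shell molecule should be costly, since a carbon-carbon bond would have to weaken without compensation until the oxygen bridges. It therefore expected a high barrier. The forecaster thought that the amino and methyl groups on C6 would let that carbon tolerate cationic character, and that O7 would thus slide toward C6 while its bond to C8 lengthens. On the sequence, the forecaster concluded that C8-O7 would change before C6-O7, with the new carbon-oxygen bond expected to be made in the later part. The forecaster judged reactant and product to be saturated neutral molecules of like stability, so that the transition state should lie midway along the path. It also expected a single barrier with no intermediate shoulder.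

Two conventions come before the numbers. For the energies, barriers are counted from the minimum at the reactant end of the path; unless something else is named they are given in electronic energy, in the gas phase, at B3LYP-D3(BJ)/def2-SVP. For the bonding, the bond orders are of Wiberg's kind, in the IAO basis and the charges are IAO charges.

The path is followed from the reactant end, and the thing to look at there is where the four reacting atoms stand relative to one another: at 1% of the stretch of the path in which the bonds change the electronic energy at B3LYP-D3(BJ)/def2-SVP in the gas phase is 28.0 kcal/mol above the minimum at the reactant end of the path, with C8-C9 at 2.47 Å (bond order 0.02), C6-O7 at 2.51 Å (0.03), C6-C9 at 1.90 Å (0.82), C8-O7 at 1.45 Å (0.92).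

The next question is where the top of the path lies and how high it is. In the calculation the transition state comes at 36% of the stretch of the path in which the bonds change. The climb to it comes out as a barrier of 78.5 kcal/mol in electronic energy above the minimum at the reactant end of the path at B3LYP-D3(BJ)/def2-SVP in the gas phase. Single-point refinement on the same geometries yields a barrier of 82.3 kcal/mol in electronic energy above the minimum at the reactant end of the path at ωB97M-V/def2-TZVP//B3LYP-D3(BJ)/def2-SVP in the gas phase. On the height, then, the blind forecast of 50.0 kcal/mol for the barrier in electronic energy above the minimum at the reactant end of the path at B3LYP-D3(BJ)/def2-SVP in the gas phase came out 28.5 kcal/mol too low. As to the location of the saddle point, the blind forecast that the transition state would be central holds: judged by how far the bond changes have come, the transition state is central.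

Do the two carbon-oxygen bonds change jointly or one after the other? Their midpoints are the quantities to consult: C8-O7 reaches half of its change at 29% of the stretch of the path in which the bonds change, whereas C6-O7 reaches half of its change at 69% of that stretch. The blind forecast that C8-O7 would change before C6-O7 along the path holds: along the path C8-O7 changes before C6-O7. The carbon-carbon bonds can be set against the new carbon-oxygen bond in the same manner: along the path C6-O7 lags behind C6-C9, and along the path C6-O7 lags behind C8-C9.

At the product end of the stretch the atom to watch is O7 and its distance to C6: at 99% of the stretch of the path in which the bonds change the electronic energy at B3LYP-D3(BJ)/def2-SVP in the gas phase is 10.0 kcal/mol above the minimum at the reactant end of the path, with C8-C9 at 1.53 Å (bond order 1.00), C6-O7 at 1.73 Å (0.69), C6-C9 at 2.59 Å (0.00), C8-O7 at 2.39 Å (0.01).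

There remains the profile as a whole, for which the computed path shows that the blind forecast that the path would run in one stage holds: the path runs in one stage.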